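To run `C[C:6](C)=[S+:3][O-:9].CC(C)(C)[C:7]#[C:2]C>>CC(C)(C)[C:7]1=[C:2](C)[O:9][S:3][C:6]1(C)C`, the bonds C6-C7 and O9-C2 have to be made, and no pair of bonded atoms comes apart.

As drawn, from left to right, this step is a 1,3-dipolar cycloaddition of a sulfine (a thiocarbonyl oxide) to an alkyne.

What are the two partners? `C[C:6](C)=[S+:3][O-:9]` has a sulfur atom, S3, with a positive formal charge. S3 is doubly bonded to C6, which carries two methyl groups, and singly bonded to O9, which carries a negative formal charge. `C[C:2]#[C:7]C(C)(C)C` has the triple bond C7-C2, with a tert-butyl group on C7 and a methyl group on C2.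

Which end meets which? C6 bonds to C7, the alkyne carbon with the tert-butyl group. O9 bonds to C2, the alkyne carbon with the methyl group.

What is new in the product `C[C:2]1=[C:7](C(C)(C)C)[C:6](C)(C)[S:3][O:9]1`? A five-membered ring of C6, C7, C2, O9 and S3 closes, and neither S3 nor O9 keeps a formal charge. C6-S3 drops to a single bond, and C7-C2 is now a double bond. C6 bears S3, C7 and its two methyl groups.

Electronic energies in the gas phase, barriers from the complex of the two partners; both levels on geometries from B3LYP-D3(BJ)/def2-SVP.

This step's barrier is 27.0 kcal/mol at B3LYP-D3(BJ)/def2-SVP and 32.7 kcal/mol at B3LYP-D3(BJ)/def2-TZVP: it moves by +5.7 kcal/mol.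

Over 50 steps of the class, computed alike, that change has a median of +4.8 kcal/mol; its middle eight tenths run from +3.8 kcal/mol to +5.7 kcal/mol: this step lies at the upper edge of that span.

A next step of this class computed alike: its barrier at B3LYP-D3(BJ)/def2-SVP plus the class's median, give or take 1.0 kcal/mol, is what to expect at B3LYP-D3(BJ)/def2-TZVP: it held in eight of ten or more of these steps.

Left as it stands, this step's 27.0 kcal/mol at B3LYP-D3(BJ)/def2-SVP lies 5.7 kcal/mol from its barrier at B3LYP-D3(BJ)/def2-TZVP; with the median added the sum reads 31.8 kcal/mol and misses by 0.9 kcal/mol: within the allowance.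

This step belongs to the 50 steps counted.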